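In `C[CH:6]1[CH2:2][C:5](=O)[CH2:7]1>>C[CH:6]=[CH2:7].O=[C:5]=[CH2:2]`, a methyl group and one hydrogen sit on C6, a carbonyl oxygen sits on C5, and C2 and C7 are methylene carbons, each bearing two hydrogens. The steps of one class all share one pattern of changing bonds between the same elements; in this step two carbon-carbon bonds break and two carbon-carbon single bonds become double bonds; the members are steps that start from one molecule, taken from two public data sets and computed anew. Membership goes by the changing bonds and by which of them share an atom, not by what else the molecule bears; the largest member has 10 non-hydrogen atoms. The reactant `C[CH:6]1[CH2:2][C:5](=O)[CH2:7]1` is a cyclobutanone, with a ring of four carbon atoms. C5 and C6 stand opposite each other in this ring, joined through C2 on one side and through C7 on the other. The step cuts the ring along two opposite sides: C6-C2 breaks and C5-C7 breaks. The ring falls apart into two molecules, each built from one of the two remaining ring bonds. At the saddle point, the reacting atoms form a ring of four atoms. C6-C7 rises to a double bond in propene, `[CH2:7]=[CH:6]C`, where C6 now bears the methyl group, one hydrogen and the double bond to the methylene carbon C7. C2-C5 rises to a double bond in ketene, `[CH2:2]=[C:5]=O`, where C5 now bears two double bonds, one to oxygen and one to C2, and C2 is a terminal methylene carbon. The geometries come from B3LYP-D3(BJ)/def2-SVP; the barriers, electronic energies in the gas phase, count from the minimum at the reactant end of the path. +4.9 kcal/mol: by so much this step's barrier moves from B3LYP-D3(BJ)/def2-SVP, 46.5 kcal/mol, to ωB97M-V/def2-TZVP, 51.4 kcal/mol. The 67 steps of its class computed alike show +4.6 kcal/mol in the median for that change, eight of ten between +2.3 kcal/mol and +6.7 kcal/mol: this step lies inside that span. For a next step of this class computed alike, add the class's median to its barrier at B3LYP-D3(BJ)/def2-SVP and allow 2.3 kcal/mol either way for the barrier at ωB97M-V/def2-TZVP: of the steps counted, eight of ten or more bear that out. 4.9 kcal/mol is this step's miss with nothing added, 0.3 kcal/mol its miss with the median added (46.5 kcal/mol gives 51.1 kcal/mol, against 51.4 kcal/mol at ωB97M-V/def2-TZVP); the second is within the allowance. This step is one of the 67 steps counted.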